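`C[C:3](=[CH2:2])[C:4]1(N)C[CH2:6]1.[H][H]`

Two bonds have to be made and two have to go. C6-Ha forms and C2-Hb forms, while Hb-Ha breaks and C6-C4 breaks. The starting materials are `C[C:3](=[CH2:2])[C:4]1(N)C[CH2:6]1` and `[H][H]`. In the amine, C4 belongs to a ring of three carbons, carries the amino group, and is joined to C3, which holds the terminal methylene C2. Cutting C6-C4 opens that small ring. C2-C3 drops to a single bond and C4-C3 rises to a double bond. What comes out is the open-chain `C[C:3]([CH3:2])=[C:4](N)C[CH3:6]`, with C2 and C6 both ending up as methyl groups.

At the saddle point the reacting atoms C2, C3, C4, C6, Ha and Hb form a ring of six atoms. All the structures were optimised at B3LYP-D3(BJ)/def2-SVP, and the other levels were evaluated as single points on those structures.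

What a chemist wants from this is the height of the hill. How high is it, and how does the value depend on the level chosen to evaluate it? A word on conventions comes before any value: the level is B3LYP-D3(BJ)/def2-SVP in the gas phase and the energies are given in electronic energy, unless something else is named; a barrier is counted from the separated molecules.

For the splitting of the hydrogen molecule across C2 and C6, the geometry's own level yields a barrier in electronic energy above the separated molecules at B3LYP-D3(BJ)/def2-SVP in the gas phase that comes to 44.8 kcal/mol. The same structures then give a barrier in electronic energy above the separated molecules at M06-2X/def2-TZVP//B3LYP-D3(BJ)/def2-SVP in the gas phase that comes to 58.0 kcal/mol. Set against the starting value, in electronic energy in the gas phase, the change from B3LYP-D3(BJ)/def2-SVP to M06-2X/def2-TZVP//B3LYP-D3(BJ)/def2-SVP raises the barrier, counted from the separated molecules, by 13.2 kcal/mol. The third evaluation returns a barrier in electronic energy above the separated molecules at ωB97M-V/def2-TZVP//B3LYP-D3(BJ)/def2-SVP in the gas phase that comes to 56.2 kcal/mol. Here, in electronic energy in the gas phase, the change from B3LYP-D3(BJ)/def2-SVP to ωB97M-V/def2-TZVP//B3LYP-D3(BJ)/def2-SVP raises the barrier, counted from the separated molecules, by 11.4 kcal/mol.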